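Take the structures as they stand on the page: `C[O:3][C:5](=[O:6])[C:2](=O)NN>>[O+:6]#[C-:5].C[O:3][C:2](=O)NN`. The forecaster thought of carbon monoxide straight away: C5 should be cut out of the chain while the methoxy oxygen O3 would walk from C5 across to the neighbouring carbonyl carbon C2.

The drawing supports a plain reading. On the left, C5 carries O6 and O3 and is joined to C2, and C2 carries its own carbonyl oxygen and the hydrazide nitrogen. On the right, O3 sits on C2, and C5 has left with O6. The methyl group stays on O3 on both sides, and the hydrazide nitrogen stays on C2. One bond forms, C2-O3, and two break, C2-C5 and C5-O3.

The forecaster argued that a stepwise ionic fragmentation should be ruled out. The forecaster assumed that separated charges would find no support here, so O3 should bridge C2 and C5 in a tight triangle. The forecaster reasoned that such a bridged shift would be costly, since the oxygen would have to hold partial bonds to both carbons. The forecaster thought that the two neighbouring carbonyls would weaken the backbone bond only somewhat. It reasoned that this bond would still have to be broken with little bonding to pay for it at the top of the climb. The forecaster thought that the hydrazide nitrogen would feed electrons into C2 and that this would hinder the incoming oxygen and push the barrier up. The forecaster judged that the carbon monoxide would help the energy balance but that it would appear only at the end of the path.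

For the geometry, the forecaster pictured C2-C5 stretched well past a single bond but still unbroken at the transition state. C5-O3 should be partly broken at that point. The forecaster concluded that the transition state would be central, since making and breaking should balance and O3 should be shared between the two carbons.

Now the energies. Barriers are counted from the minimum at the reactant end of the path; unless something else is named they are given in electronic energy, in the gas phase, at ωB97M-V/def2-TZVP//B3LYP-D3(BJ)/def2-SVP. From one end of the path to the other, the calculation has a reaction energy in electronic energy between the minima at the two ends of the path at ωB97M-V/def2-TZVP//B3LYP-D3(BJ)/def2-SVP in the gas phase that comes to -1.9 kcal/mol. The climb itself is the next question. With the saddle point and the minima on both sides kept as optimised at B3LYP-D3(BJ)/def2-SVP, the barrier in electronic energy above the minimum at the reactant end of the path in the gas phase comes to 65.5 kcal/mol at B3LYP-D3(BJ)/def2-SVP, 65.9 kcal/mol at M06-2X/def2-TZVP and 63.7 kcal/mol at ωB97M-V/def2-TZVP. The blind forecast of 58.0 kcal/mol for the barrier in electronic energy above the minimum at the reactant end of the path at ωB97M-V/def2-TZVP//B3LYP-D3(BJ)/def2-SVP in the gas phase lies 5.7 kcal/mol under the calculated value.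

On to the backbone bond. The computed structures have C2-C5 measuring 1.55 Å at the reactant end of the path and C2-C5 measuring 1.65 Å at the transition state. The forecast of 1.97 Å for C2-C5 is 0.32 Å longer than the calculated value.

The bond from the leaving carbon to the methoxy oxygen is the next to look at. Here the path gives C5-O3 measuring 1.33 Å at the reactant end of the path and C5-O3 measuring 1.91 Å at the transition state. The forecast of 1.84 Å for C5-O3 is 0.07 Å shorter than the calculated value and counts as a hit. For the new bond, the optimised structures have C2-O3 measuring 1.70 Å and C2-O3 measuring 1.36 Å at the product end of the path.

Next the electrons. Bond orders are Wiberg bond orders in the IAO basis and charges are IAO charges, at B3LYP-D3(BJ)/def2-SVP. The calculation finds a C2-O3 bond order of 0.48 at the transition state, a C2-C5 bond order of 0.68 and a C5-O3 bond order of 0.40. The departing carbon monoxide unit shows a C5-O6 bond order of 2.25. The bond order of C5-O3 at the transition state, 0.40, is smaller than that of C2-C5, 0.68.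

The charges on the triangle make three pairs. The computed values are O3 with a charge of -0.30 e at the reactant end of the path and O3 with a charge of -0.44 e at the transition state. The leaving carbon has C5 with a charge of 0.47 e at the reactant end of the path and C5 with a charge of 0.38 e at the transition state. The receiving carbon has C2 with a charge of 0.34 e at the reactant end of the path and C2 with a charge of 0.49 e at the transition state.

The bond orders also give a measure of progress. C5-O3 stands at 66% of its change in bond order, and C2-O3 stands at 45% of its change in bond order. C2-C5 stands at 23% of its change in bond order. On average the three forming and breaking bonds stand at 45% of their change in bond order, with a synchronicity of 0.76 at the transition state. Bond by bond, at the transition state, C5-O3 is further along than C2-C5, and at the transition state, C2-O3 is further along than C2-C5. At the transition state, C2-O3 is less advanced than C5-O3. Along the route, along the path C5-O3 changes before C2-C5, and the path has a single stage. On the position of the transition state, the blind forecast that the transition state would be central holds: the saddle point is central.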